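`O=[C:6]=[CH:9]Br.FC(F)[CH:5]=[O:1]>>O=[C:6]1[C@H:9](Br)[C@@H:5](C(F)F)[O:1]1`

`O=[C:6]=[CH:9]Br.CCC[CH:5]=[O:1]>>CCC[C@@H:5]1[C@@H:9](Br)[C:6](=O)[O:1]1`

The two reactions drawn here belong to one class: read from left to right, each is a [2+2] cycloaddition of a ketene with a carbonyl compound to a beta-lactone.

The single change between the two structures lies on C5 of the aldehyde: the difluoromethyl member carries a difluoromethyl group there, the propyl member a propyl group. The partner in both members is the same bromoketene, in which C6 is the central ketene carbon, doubly bonded to its oxygen and to C9, and C9 bears bromine and hydrogen. In each aldehyde, C5 is the carbonyl carbon, doubly bonded to O1 and bearing hydrogen. Two bonds form, C9-C5 and C6-O1, and no bond breaks. C9-C6 drops to a single bond, and C5-O1 drops to a single bond. The changed group sits directly on a reacting atom: C5 acquires the new bond to C9. Each product is a beta-lactone, a four-membered ring of O1, C6, C9 and C5, with a carbonyl oxygen on C6, bromine on C9 and the changed group on C5.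

Two barriers that lie 1.0 kcal/mol or less apart count as too close to call; the two barriers have one kind of zero: the separated molecules; each structure is the one optimised at B3LYP-D3(BJ)/def2-SVP, whatever the level of its energy; electronic energy and the gas phase hold for every barrier here.

At M06-2X/def2-TZVP, the difluoromethyl member has a barrier of 18.3 kcal/mol and the propyl member one of 19.6 kcal/mol; between the two lies a gap of 1.3 kcal/mol, the difluoromethyl member being the lower.

The difluoromethyl member comes to a barrier of 17.3 kcal/mol at ωB97M-V/def2-TZVP, the propyl member to one of 18.7 kcal/mol; between the two lies a gap of 1.4 kcal/mol, the difluoromethyl member being the lower.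

With the change of level the difluoromethyl member's barrier moves by -1.0 kcal/mol and the propyl member's by -0.9 kcal/mol; with its sign, as the propyl member's barrier less the difluoromethyl member's, the gap reads +1.3 kcal/mol and then +1.4 kcal/mol: a move of 0.1 kcal/mol.

Over 461 counted pairs, made of 357 reactions of this class, the sizes of the moves have these medians: 1.0 kcal/mol for a barrier, 0.2 kcal/mol for a gap; for eight of ten gaps the move is 0.6 kcal/mol or less; of the 335 pairs whose gap is called at M06-2X/def2-TZVP, the order is kept at ωB97M-V/def2-TZVP by 322, turned round by none and too close to call for 13; this pair is among those counted.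

Turning to a further pair of the class, the estimate of the gap at ωB97M-V/def2-TZVP is the gap at M06-2X/def2-TZVP, to within 0.6 kcal/mol in eight cases of ten; a barrier by itself moves by 1.0 kcal/mol in the median, at least twice as far as a gap (0.2 kcal/mol); the 0.6 kcal/mol comes from the spread of the gaps' moves and holds nothing of the error of either level.

Worked on this pair: a move of 0.1 kcal/mol, within the 0.6 kcal/mol that eight of ten keep; the pair's order holds: the difluoromethyl member has the lower barrier at M06-2X/def2-TZVP and at ωB97M-V/def2-TZVP.

How often such an estimate holds was counted on some computed cases of the class; for further cases it may hold less often.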